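`C=CC[N:4]=[N+:1]=[N-:8].C[C:6](C)=[CH2:9]`

Two bonds have to be made here: N4-C9 forms and N8-C6 forms. No bond is broken outright as the structures are drawn. The partners are the allyl azide `C=CC[N:4]=[N+:1]=[N-:8]` and the alkene `C[C:6](C)=[CH2:9]`, and what comes out is `C=CC[N:4]1[N:1]=[N:8][C:6](C)(C)[CH2:9]1`.

Reading the drawings, N4 is the azide nitrogen that carries the allyl group, N1 is the middle nitrogen with the formal positive charge, and N8 is the terminal nitrogen with the formal negative charge. In the alkene, C6 carries the two methyl groups and C9 is the methylene end. The allyl-bearing nitrogen goes to the methylene carbon, and the terminal nitrogen goes to the carbon with the two methyl groups. Inside the azide, N4-N1 drops to a single bond. In the alkene, C9-C6 drops to a single bond. The product is a ring of five atoms, and the allyl double bond is a spectator that appears unchanged on both sides.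

That leaves several things open. How long are the two new bonds at the top of the climb? Where along the path does the transition state lie? Does the path pass through any resting place between the partners and the ring? And how high is the barrier?

Some ground rules come in at this stage: bond orders are Wiberg bond orders in the IAO basis and charges are IAO charges. For the energies, what follows is electronic energy at B3LYP-D3(BJ)/def2-SVP in the gas phase wherever nothing else is named, with each barrier counted from the complex of the two partners.

On the question of a resting place, the path has a single stage. The reacting atoms N4, N1, N8, C6 and C9 form a ring of five atoms at the saddle point.

The place to look now is the top of the climb, with an eye on the two gaps between nitrogen and carbon. There, 42% into the stretch of the path in which the bonds change, the electronic energy at B3LYP-D3(BJ)/def2-SVP in the gas phase stands at 19.5 kcal/mol above the complex of the two partners; N4-C9 is 2.16 Å long (bond order 0.33), N8-C6 is 2.18 Å long (0.33). As to where this lies, judged by how far the bond changes have come, the transition state is early.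

How far along does each new bond reach its own midpoint? In the calculation, N4-C9 is half changed at 55% of the stretch of the path in which the bonds change, and N8-C6 is half changed at 53% of that stretch.

For somebody planning this cycloaddition the height of the climb is the number that counts. The computed answer is a barrier of 19.5 kcal/mol in electronic energy above the complex of the two partners at B3LYP-D3(BJ)/def2-SVP in the gas phase. Beside it stands a barrier of 24.7 kcal/mol in electronic energy above the complex of the two partners at ωB97M-V/def2-TZVP//B3LYP-D3(BJ)/def2-SVP in the gas phase.

What remains is the product end of the path, where the thing to check is how the two nitrogen-carbon distances and the energy stand once the ring is all but closed: 98% into the stretch of the path in which the bonds change, the electronic energy at B3LYP-D3(BJ)/def2-SVP in the gas phase stands at 15.0 kcal/mol below the complex of the two partners; N4-C9 is 1.57 Å long (bond order 0.92), N8-C6 is 1.60 Å long (0.89).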